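Read as drawn, `CC(C)[C:4]1=[C:6](Cl)[CH2:5][N:2]=[N:9][CH2:1]1>>CC(C)[C:4]([C:6](Cl)=[CH2:5])=[CH2:1].[N:2]#[N:9]` places a chlorine on C6 and an isopropyl group on C4; neither of these two ring carbons bears a hydrogen, and C6 is bonded to the methylene carbon C5, C4 to the methylene carbon C1. The step drawn here, read from left to right, is a retro-Diels-Alder loss of dinitrogen from a 3,6-dihydropyridazine to a diene. On the left stands one molecule, `CC(C)[C:4]1=[C:6](Cl)[CH2:5][N:2]=[N:9][CH2:1]1`, a six-membered ring of four carbons and two nitrogens with two double bonds in it. On the right stand two molecules, the open-chain diene `[CH2:5]=[C:6](Cl)[C:4](=[CH2:1])C(C)C` and dinitrogen, `[N:2]#[N:9]`. C5-N2 and C1-N9 break, and both are gone on the product side. No pair of atoms unbonded in the ring becomes bonded on the product side. C5 and C1 each carry two hydrogens in the ring and stand as the two methylene ends of the diene. C5-C6 rises to a double bond, and C4-C1 rises to a double bond. C6-C4, the double bond of the ring, drops to a single bond and becomes the link between those two new double bonds. N9-N2, a double bond in the ring, rises to the triple bond of dinitrogen. A reaction energy is the difference between the separate, relaxed molecules of the two sides; the energies are electronic, in the gas phase; both levels are run on one set of geometries, from B3LYP-D3(BJ)/def2-SVP. The reaction energy of this step is -31.9 kcal/mol at B3LYP/def2-SVP, -28.3 kcal/mol at B3LYP-D3(BJ)/def2-SVP; that is a shift of +3.6 kcal/mol. Over 345 counted steps of this class, the median shift is +3.9 kcal/mol, with eight of ten between +3.3 kcal/mol and +5.6 kcal/mol; this step, one of those counted, lies inside that span. Given a further step of the class, its reaction energy at B3LYP/def2-SVP plus 3.9 kcal/mol stands for the one at B3LYP-D3(BJ)/def2-SVP, allowing 1.7 kcal/mol, as far as that span reaches from the median; that margin is on the change of level alone. For this step the rule yields -31.9 kcal/mol plus 3.9 kcal/mol, that is -28.0 kcal/mol; the value computed at B3LYP-D3(BJ)/def2-SVP is -28.3 kcal/mol, 0.3 kcal/mol away, inside the margin. B3LYP-D3(BJ)/def2-SVP puts this step's reaction energy too high: on the same geometries ωB97M-V/def2-TZVP gives -34.4 kcal/mol.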